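`C[BH-:9](C)[O+:6]=[C:3](C)c1cccc(Cl)c1`

Reading this as a synthetic chemist, I start with what sits on the atoms. B9 carries two methyl groups and the hydrogen H9, and it is joined to O6. O6 is double-bonded to C3, and C3 carries a methyl group and a benzene ring with a chlorine meta to the point of attachment. Boron has a formal minus charge and oxygen a formal plus.

The step as drawn is `C[BH-:9](C)[O+:6]=[C:3](C)c1cccc(Cl)c1>>C[B:9](C)[O:6][C@@H:3](C)c1cccc(Cl)c1`. The step drawn here, read from left to right, is a hydride shift from boron to carbon in the Lewis adduct of a borane and a carbonyl compound.

H9 moves from B9 to C3: B9-H9 breaks and the new bond H9-C3 forms. C3-O6 drops to a single bond, and the product carries formal charges on neither boron nor oxygen. The ring, the chlorine and the methyl groups are drawn alike on both sides.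

How high is the pass for H9? When someone quotes the barrier for this step, which kind of energy is meant, and from where is it counted?

What follows is electronic energy at ωB97M-V/def2-TZVP on geometries from B3LYP-D3(BJ)/def2-SVP in the gas phase wherever nothing else is named, with each barrier counted from the reactant at its lowest located minimum. On that footing the step has a barrier of 11.6 kcal/mol in electronic energy above the reactant at its lowest located minimum at ωB97M-V/def2-TZVP//B3LYP-D3(BJ)/def2-SVP in the gas phase.

Next on the ladder comes a barrier of 11.0 kcal/mol in electronic energy with zero-point energy above the reactant at its lowest located minimum at ωB97M-V/def2-TZVP//B3LYP-D3(BJ)/def2-SVP in the gas phase. Enthalpy is the following rung, with a barrier of 10.5 kcal/mol in enthalpy above the reactant at its lowest located minimum at ωB97M-V/def2-TZVP//B3LYP-D3(BJ)/def2-SVP in the gas phase. For the shift itself, going from electronic energy to enthalpy at B3LYP-D3(BJ)/def2-SVP in the gas phase lowers the barrier, counted from the reactant at its lowest located minimum, by 1.1 kcal/mol. Free energy comes next, and the step stands at a barrier of 12.2 kcal/mol in free energy (harmonic, 1 atm) above the reactant at its lowest located minimum at ωB97M-V/def2-TZVP//B3LYP-D3(BJ)/def2-SVP in the gas phase.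

What happens when the soft vibrations are handled differently? The treatment after Grimme places the entropy of each vibration between that of a harmonic oscillator and that of a free rotor, closer to the rotor the softer the vibration, while zero-point energy and enthalpy stay harmonic. With that treatment the step has a barrier of 11.7 kcal/mol in free energy (low modes after Grimme, 1 atm) above the reactant at its lowest located minimum at ωB97M-V/def2-TZVP//B3LYP-D3(BJ)/def2-SVP in the gas phase.

The standard state is the last setting to change. The harmonic treatment then brings a barrier of 12.2 kcal/mol in free energy (harmonic, 1 M) above the reactant at its lowest located minimum at ωB97M-V/def2-TZVP//B3LYP-D3(BJ)/def2-SVP in the gas phase. Beside it stands a barrier of 11.7 kcal/mol in free energy (low modes after Grimme, 1 M) above the reactant at its lowest located minimum at ωB97M-V/def2-TZVP//B3LYP-D3(BJ)/def2-SVP in the gas phase.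

From where is the count made? The reactant here is one molecule as drawn, and its path has a minimum of its own at the reactant end. Counting from the foot of the path, the step has a barrier of 11.6 kcal/mol in electronic energy above the minimum at the reactant end of the path at ωB97M-V/def2-TZVP//B3LYP-D3(BJ)/def2-SVP in the gas phase.

Now to where the step leads. The step has a -39.5 kcal/mol reaction energy in electronic energy between the minima at the two ends of the path at ωB97M-V/def2-TZVP//B3LYP-D3(BJ)/def2-SVP in the gas phase. The calculation also finds a -37.7 kcal/mol reaction energy in electronic energy between the minima at the two ends of the path at B3LYP-D3(BJ)/def2-SVP in the gas phase.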